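What does this one step cost? The step, as drawn: `c1(CN(C(=O)/C=C/c2cc3CC[C@@H](C(Nc3nc2)=O)[N:2]2CCCC2)C)c(C)oc2c(cccc21)N.CNC([CH2:8][Cl:7])=O>>C1CC[N+:2]([C@@H]2C(Nc3c(CC2)cc(/C=C/C(=O)N(C)Cc2c(oc4c(N)cccc42)C)cn3)=O)(C1)[CH2:8]C(=O)NC.[Cl-:7]`

As drawn, the step is an SN2 attack on an alkyl halide by a tertiary amine.

Before any number, what has to be known? Start with the drawing. Two bonds change: N2-C8 forms and C8-Cl7 breaks. The substrate has other nitrogens, among them an aryl amino group, a pyridine ring nitrogen and two amide nitrogens, but the drawn step touches only N2. That atom is the nitrogen of a five-membered ring, and its three bonds all go to carbon; one of those carbons is the stereocentre beside the carbonyl of the ring amide. C8 is a methylene carbon between Cl7 and the carbonyl of the chloroacetamide. In the product, N2 bears four carbons and a formal positive charge, and chloride stands as a separate ion.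

The drawing cannot say what the saddle point looks like, so the geometry comes next. In the reactant, the chloroacetamide holds Cl7 on C8, with C8-Cl7 at 1.79 Å at the reactant end. How long are N2-C8 and C8-Cl7 at the saddle? The computed structure shows N2-C8 of length 2.05 Å and C8-Cl7 at 2.32 Å at the saddle point. The product, for comparison, has N2-C8 at 1.52 Å at the path's product end.

Lengths alone leave a question open: how much bond is there at those distances? For that, Wiberg bond orders and charges come from GFN2-xTB. The two changing bonds come out as N2-C8 with a bond order of 0.36 at the transition state and C8-Cl7 with a bond order of 0.49.

Which of the two partners gives charge, and which receives it? The substrate has given up charge at the saddle point, and the chloroacetamide has taken up charge at the saddle point.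

That leaves the opening question, and a sceptic asks what kind of number will answer it.

A neural network potential named OrbMol v2 produced both energies and geometries.

As for energies, counting starts at the separate molecules, with gas-phase free energy (Grimme's treatment of low modes, 298 K, 1 atm), unless said otherwise. For this step the computation shows a barrier of 33.9 kcal/mol. The path was followed from one initial conformer. The potential aims to copy ωB97M-V with def2-TZVPD.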